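Exam question: for the step `N[C:5](N)=[N+:1]=[CH-:8].C[CH3:7]>>C[CH2:7]/[CH:8]=[N:1]\[CH:5](N)N`, which bonds change between which atoms, what does the barrier come to in two kinds of calculation, and what is to be allowed for on a next step of its class? The steps of one class all share one pattern of changing bonds between the same elements; in this step a carbon-carbon bond forms, a carbon-hydrogen bond forms, a carbon-hydrogen bond breaks and a carbon-nitrogen double bond becomes a single bond; the members are steps that start from two molecules, taken from a public data set and computed anew. In the steps of one class the same bonds change and the same ones share an atom; the members have at most 10 non-hydrogen atoms.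

Two amino groups sit on C5 of `[CH-:8]=[N+:1]=[C:5](N)N`, and C5 bears no hydrogen. C5 is doubly bonded to N1, which bears the formal positive charge and has no substituent beyond its two carbon neighbours. N1 is doubly bonded in turn to C8, the other end of this three-atom chain, and C8 bears one hydrogen and the formal negative charge. The partner is ethane, `C[CH3:7]`. Its reacting carbon, C7, bears three hydrogens, H7 among them, and a methyl group. Nothing but hydrogen and that methyl group sits next to the reacting site on this side. Two molecules enter the step and one comes out. C7-H7 breaks, and H7 moves to the amino-bearing end of the chain, where C5-H7 forms. C7-C8 forms between the ethane carbon and the negatively charged end of the chain. C5-N1 drops to a single bond. In the product, `C[CH2:7]/[CH:8]=[N:1]\[CH:5](N)N`, C5 now bears the former H7 beside its two amino groups, C8 bears an ethyl group built on the new carbon-carbon bond, and neither formal charge remains as drawn.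

Gas phase, electronic energies, barriers from the separated molecules; the geometries come from B3LYP-D3(BJ)/def2-SVP. This step's barrier reads 45.6 kcal/mol at B3LYP/def2-SVP and 40.4 kcal/mol at B3LYP-D3(BJ)/def2-SVP, a move by -5.2 kcal/mol. For that change the class's median is -5.6 kcal/mol over 78 steps computed alike; eight of ten lie between -7.5 kcal/mol and -4.2 kcal/mol; this step lies inside that span. What carries over to a next step computed alike is the barrier at B3LYP/def2-SVP plus the class's median, with an allowance of 1.9 kcal/mol, as an estimate of the barrier at B3LYP-D3(BJ)/def2-SVP: eight of ten or more of the counted steps lay inside. This step's own two misses: 5.2 kcal/mol with nothing added, 0.4 kcal/mol with the median added (40.0 kcal/mol against 40.4 kcal/mol); the second is within the allowance. This step is one of the 78 steps counted.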